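On seeing `C/[N+:8]([CH2-:9])=[CH:5]/[C:6](C)=O.C/[CH:4]=[CH:1]/CC#N>>C[N:8]1[CH2:9][C@@H:1](CC#N)[C@H:4](C)[C@@H:5]1[C:6](C)=O`, the forecaster reasoned that the two carbon ends of the ylide would differ sharply. The step drawn here, read from left to right, is a 1,3-dipolar cycloaddition of an azomethine ylide to an alkene. Partner A is `[CH2-:9]/[N+:8](C)=[CH:5]\[C:6](C)=O`, which bears C5, C6, N8 and C9, and partner B is `C/[CH:4]=[CH:1]/CC#N`, which bears C1 and C4. Read off the drawing, C9 is a methylene end on N8, C5 carries the acetyl group, C1 carries the cyanomethyl group and C4 carries a methyl group. Two bonds form, C5-C4 and C9-C1. The product holds a five-membered ring.

What has to be known before anything can be said of the path? The forecaster reasoned that C9 should be the more nucleophilic end and that the acetyl group should make C5 less reactive. It reasoned that the alkene would offer little electronic bias. The forecaster expected C9-C1 to be further along than C5-C4, with a shorter length at the transition state. The forecaster reasoned that the alkene would bring no activation and that the acetyl group would partly stabilise the ylide, so neither should push the barrier down. The forecaster concluded that the uneven progress of the two bonds would leave the transition state central.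

Now the test, one item at a time. What stands at the saddle point itself? The saddle point has a single imaginary frequency of 334i cm-1, and the path has a single stage. How far apart are the reacting atoms there? Take the methylene end: the optimised structure has C9-C1 measuring 2.11 Å at the transition state. The forecast of 2.15 Å for C9-C1 came out 0.04 Å too long, which counts as a hit. At the acetyl end the same structure has C5-C4 measuring 2.64 Å. The forecast of 2.35 Å for C5-C4 came out 0.29 Å too short. For scale, the finished ring has C9-C1 measuring 1.53 Å at the product end of the path and C5-C4 measuring 1.54 Å.

Lengths only place the atoms; how much bond is actually there? Charges are IAO charges and bond orders are Wiberg bond orders in the IAO basis, at B3LYP-D3(BJ)/def2-SVP. At the saddle point the two new bonds carry a C9-C1 bond order of 0.43 at the transition state and a C5-C4 bond order of 0.23. C9-C1 has made 43% of its change in bond order, and C5-C4 has made 24% of its change in bond order. The two forming bonds have made 33% of their change in bond order on average. The blind forecast that the transition state would be central does not hold: the saddle point is early.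

How does the motion across the saddle point divide between the two bonds? C9-C1 makes up 77% of the stretching of the two forming bonds in the imaginary mode, and C5-C4 makes up 23% of the stretching of the two forming bonds in the imaginary mode. And the sequence along the path? Along the path C9-C1 changes before C5-C4.

Which way does charge move while the bonds form? Partner A has given up 0.06 e of charge at the transition state, and partner B has taken up 0.06 e of charge at the transition state.

What does it cost to bring the partners to this geometry, and what comes back? Unless the sentence names something else, read every energy as electronic energy at ωB97M-V/def2-TZVP on geometries from B3LYP-D3(BJ)/def2-SVP in the gas phase and every barrier as measured from the separated molecules. The electronic distortion energy of partner B at B3LYP-D3(BJ)/def2-SVP in the gas phase, 13.1 kcal/mol, is larger than that of partner A, 11.8 kcal/mol. Against those costs stands an electronic interaction energy of -23.9 kcal/mol between the two distorted partners at the transition state at B3LYP-D3(BJ)/def2-SVP in the gas phase. Which pair of frontier orbitals faces the smaller gap? The gap from the HOMO of partner B to the LUMO of partner A at B3LYP-D3(BJ)/def2-SVP, 6.1 eV, is larger than the gap from the HOMO of partner A to the LUMO of partner B at B3LYP-D3(BJ)/def2-SVP, 5.0 eV.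

Between the two ends of the step lies a reaction energy of -56.1 kcal/mol at ωB97M-V/def2-TZVP//B3LYP-D3(BJ)/def2-SVP in the gas phase, in electronic energy, between the separate, relaxed molecules of the two sides. How high is the climb, then? The calculation puts the step at a barrier of 6.5 kcal/mol at ωB97M-V/def2-TZVP//B3LYP-D3(BJ)/def2-SVP in the gas phase, in electronic energy, above the separated molecules. The blind forecast of 14.0 kcal/mol for the barrier in electronic energy above the separated molecules at ωB97M-V/def2-TZVP//B3LYP-D3(BJ)/def2-SVP in the gas phase came out 7.5 kcal/mol too high.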